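Look at the drawn reactant, `C[C@@H:3]([O:2]N)[CH2:5][OH:7]`, and see what sits where. C3 carries a methyl group, a hydrogen and the oxygen O2, and O2 in turn bears an amino group. Next to C3 stands the methylene carbon C5, and on it the hydroxyl oxygen O7. Now set the product beside it: `C[C@H:3]([OH:7])[CH2:5][O:2]N`. What has changed? The two oxygens have swapped carbons. C3-O2 breaks and C5-O7 breaks. C3-O7 forms and C5-O2 forms. No bond to hydrogen is on the list, and the four reacting atoms make a ring of four at the transition state.

What would you say from the structures alone? A forecaster who saw no number reasoned that four carbon-oxygen bonds change at once between two neighbouring carbons. It reasoned that the molecule has no conjugating group and no ionisable partner to help, and it mistakenly took the amino nitrogen to be too remote to do so, though that nitrogen is bonded directly to the migrating oxygen O2. The barrier was therefore expected to be very high. For O7, the forecaster expected the old bond to C5 to be stretched past its normal length. It expected the new bond to C3 to be longer than that, since it thought the methyl group on the secondary carbon would hinder close approach. The forecaster judged that C5-O7 would be further along than C3-O7, because it thought loosening a bond to a primary carbon should cost less than the forming partner gains at that stage.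

The saddle point and the energies are the RGD1 data set's: electronic energies at B3LYP-D3/TZVP in the gas phase, each side as the set optimised it. The set assigned the saddle point to this reaction with a trained classifier and reports no path followed from it at a DFT level. Bond orders (Wiberg, IAO basis) and IAO charges are ours, at B3LYP-D3(BJ)/def2-SVP on the set's geometries.

How long are the four bonds in the ring? The optimised saddle point has lengths of 2.00 Å for C3-O7 and 1.98 Å for C5-O2 and 2.13 Å for C3-O2 and 1.91 Å for C5-O7 at the transition state. For the new bond of the hydroxyl oxygen, the forecast of 2.05 Å for C3-O7 is 0.05 Å longer than the calculated value and counts as a hit. The forecast of 1.95 Å for C5-O7 is 0.04 Å longer than the calculated value and counts as a hit.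

How far has each bond come? Take the breaking pair: C3-O2 stands at 71% of its change in bond order, and C5-O7 stands at 58% of its change in bond order. On the forming side, the bond order of C3-O7 at the transition state, 0.36, and that of C5-O2, 0.35, are about the same. Concerning the two bonds of O7, the blind forecast that C5-O7 would be further along than C3-O7 at the transition state holds: C5-O7 is further along than C3-O7 at the transition state; by the shares of their change, 58% for C5-O7 and 36% for C3-O7. Over the whole ring, the four forming and breaking bonds have made 50% of their change in bond order on average, and the saddle point is central.

How high is the climb? The calculation finds a barrier above the reactant that comes to 74.0 kcal/mol. On that height, the blind forecast of 65.0 kcal/mol for the barrier lies 9.0 kcal/mol under the calculated value. How do the two sides compare? You get a -0.1 kcal/mol reaction energy. The way back has a reverse barrier above the product that comes to 74.1 kcal/mol.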